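Let us begin with what is drawn on the board: `[nH]1nnc2c1nc(nc2Oc1ccccc1)NC(=O)c1ccc(cc1)-[c:10]1[n:4][n:9][c:6]([n:8][n:5]1)C.C1C[C@H]2C[C@@H]1[CH:1]=[CH:11]2>>[N:4]1[C@@:10]2([N:5]=[N:8][C@@:6]([N:9]=1)(C)[C@H:1]1[C@H]3C[C@@H]([C@H:11]12)CC3)c1ccc(cc1)C(=O)Nc1nc2[nH]nnc2c(n1)Oc1ccccc1`.

This is a cycloaddition of an alkene to a tetrazine, as far as the bicycle that still holds nitrogen.

We read the ring of the substrate around: C6, N9, N4, C10, N5, N8. A methyl group stands on C6, and C10 carries the aryl group with its amide. The norbornene brings the double bond C11-C1. Between the two drawings, C10-C11 and C6-C1 form, and C11-C1 turns into a single bond. On the product side, N9-N4 and N5-N8 rise to double bonds.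

Now suppose we hold only these drawings. The forecaster had the structures, the changing bonds, the method and what was asked, and no number. The forecaster reasoned that the four ring nitrogens gave the tetrazine a low-lying empty orbital. It thought the pyramidalised double bond of the norbornene would favour a low barrier as well. The methyl and aryl groups were expected to add some cost at the two reacting carbons. The aryl group should also lose part of its conjugation at C10. The forecaster reasoned that no entropy penalty would enter this barrier. It thought dispersion attraction between the partners would offset part of the distortion cost. From these points the forecaster inferred a figure for the barrier.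

For the lengths, the forecaster reasoned that a strongly exothermic step should have both forming bonds long at the saddle point. It argued that the methyl-bearing C6 could be approached more readily. It thought the aryl-bearing C10 would keep its conjugation longer. The forecaster concluded that C6-C1 should be slightly shorter than C10-C11.

Let us turn to the calculation.

The neural network potential OrbMol v2 yielded the geometries and energies. The potential aims to copy ωB97M-V/def2-TZVPD. A small network trained on related steps at the potential's target DFT level corrected geometries and energies alike. Values are gas-phase electronic energy, measured from the separate molecules.

How high is the step? The computation finds a barrier of 7.9 kcal/mol. The blind guess of 8.0 kcal/mol for the barrier lies 0.1 kcal/mol over the calculated value. One initial conformer lies behind the barrier.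

For the whole step we also have an energy change of -29.3 kcal/mol, between the separated, relaxed molecules of both sides.

Next we look at the bonds in the one picture of the saddle point. Wiberg bond orders and charges come from GFN2-xTB. The alkene of the norbornene shows a C11-C1 bond order of 1.52 at the transition state. Around C10, the ring of the substrate has an N4-C10 bond order of 1.22 and a C10-N5 bond order of 1.26. Around C6 we read a C6-N9 bond order of 1.22 and a C6-N8 bond order of 1.25. The two nitrogen pairs show an N9-N4 bond order of 1.56 and an N5-N8 bond order of 1.51. The two new bonds carry a C10-C11 bond order of 0.26 and a C6-C1 bond order of 0.30.

Now their lengths. The saddle point has C10-C11 measuring 2.20 Å. The forecast of 2.28 Å for C10-C11 is 0.08 Å longer than the calculated value. For the other new bond, the same structure has C6-C1 measuring 2.15 Å in the transition structure. The guess of 2.20 Å for C6-C1 is 0.05 Å longer than the calculated value.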